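The bonds at stake in `CCC(=O)/[CH:7]=[CH:3]/[CH2:1][SiH:6](C)C>>CCC(=O)[C@@H:7]([CH:3]=[CH2:1])[SiH:6](C)C` are Si6-C7, which forms, and Si6-C1, which breaks. The step drawn here, read from left to right, is a 1,3-silyl shift of an allylsilane. Si6 carries two methyl groups and a hydrogen, and in the reactant it stands on the methylene carbon C1. C1 is joined to C3, C3 is double-bonded to C7, and C7 bears a carbonyl group, which in turn carries an ethyl group. In the product, Si6 stands on C7, which also holds the carbonyl group, a hydrogen and a vinyl group made up of C3 and C1. The carbon chain changes as well: C3-C7 drops to a single bond, and C1-C3 rises to a double bond. The silicon therefore has to pass from one end of a three-carbon unit to the other. Several questions are open. How far has Si6 let go of C1 at the saddle point, and how far has it bonded to C7? Where does the saddle point lie between the two ends? How far has the double bond shifted there? Where does charge go while Si6 travels? How high is the climb, and where does the step end?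

The silicon-carbon bond to be broken begins as Si6-C1 measuring 1.92 Å at the reactant end of the path, and the new one ends as Si6-C7 measuring 1.94 Å at the product end of the path. Between these ends lies the saddle point, with Si6-C7 at 2.44 Å and Si6-C1 at 2.47 Å at the transition state. Its shape is s-cis: the oxygen of the carbonyl group on C7 stands on the same side of its bond to C7 as the double bond C3-C7. Bond orders give the progress of each bond. Bond orders are Wiberg bond orders in the IAO basis and charges are IAO charges, at B3LYP-D3(BJ)/def2-SVP. The optimised structure has Si6-C7 with a bond order of 0.20 at the transition state and Si6-C1 with a bond order of 0.19. The carbon chain in that structure has C1-C3 with a bond order of 1.40 and C3-C7 with a bond order of 1.20. Si6-C7 stands at 23% of its change in bond order, while Si6-C1 stands at 80% of its change in bond order. As for the sequence, along the path Si6-C7 lags behind Si6-C1. Between reactant and product, the transition state is central, and the two forming and breaking bonds have made 52% of their change in bond order on average at the transition state. The step has a synchronicity of 0.45 at the transition state, and along the path the bonds change in one stage.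

Next comes the charge. At the migrating atom, the calculation has 0.97 e on Si6 at the reactant end of the path and then 1.06 e on Si6 at the transition state. At the carbon that Si6 leaves, the values are -0.52 e on C1 at the reactant end of the path and then -0.38 e on C1 at the transition state. At the carbon that Si6 approaches, they are -0.23 e on C7 at the reactant end of the path and then -0.34 e on C7 at the transition state.

That leaves the energy of the step. Unless something else is named, an energy here is a free energy (low modes after Grimme, 1 M) at PBE0-D3(BJ)/def2-TZVP on geometries from B3LYP-D3(BJ)/def2-SVP in the gas phase, and a barrier is counted from the minimum at the reactant end of the path. For this shift of Si6, the calculation gives a barrier of 39.5 kcal/mol in free energy (low modes after Grimme, 1 M) above the minimum at the reactant end of the path at PBE0-D3(BJ)/def2-TZVP//B3LYP-D3(BJ)/def2-SVP in the gas phase. The step closes with a reaction energy of 2.7 kcal/mol in free energy (low modes after Grimme, 1 M) between the minima at the two ends of the path at PBE0-D3(BJ)/def2-TZVP//B3LYP-D3(BJ)/def2-SVP in the gas phase.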